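Study notes on one step, as drawn: `c12c[c:7](c(cc2oc(n1)N(CCC#N)N)C)[Cl:1].c1cc[c:2](cc1)[O-:3]>>c12c(oc(N(CCC#N)N)n2)cc(C)[c:7]([O:3][c:2]2ccccc2)c1.[Cl-:1]`.

The forecaster thought that the ring would offer only weak activation at C7. It reasoned that the imine nitrogen could not take up negative charge directly. It expected the ring oxygen to donate electrons into the position under attack. The forecaster judged that the fused ring would withdraw only somewhat overall. The forecaster argued that the neighbouring methyl group would raise the barrier further. The forecaster assumed that the cyano group would be too remote to help through the ring. Phenoxide should also be a delocalised, modest nucleophile. The forecaster reasoned that contacts between the two partners would stabilise the pair and would have to be given up at the transition state. The forecaster inferred a value for the barrier from these factors. The forecaster pictured a carbon-oxygen bond substantially formed at the saddle point and a carbon-chlorine bond clearly stretched.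

Now back to the drawing itself. The step is an attack by an anion on a halogen-bearing aromatic carbon. In the substrate a six-membered ring is fused to a five-membered ring that holds one oxygen and one nitrogen. The ring carbon C7 bears Cl1, and the carbon next to it bears a methyl group. The phenoxide carries its negative charge on O3, which is bonded to C2. Between the two sides, C7-O3 forms and C7-Cl1 breaks, which leaves chloride as the second product.

On to the calculation. The source of both energies and geometries is OrbMol v2, a neural network potential. For the energies, the zero is the complex of the two partners, with gas-phase free energy (298 K, 1 atm, low modes treated after Grimme), unless noted. The height of the step comes out as a 37.7 kcal/mol barrier. The blind forecast of 35.0 kcal/mol for the barrier turned out 2.7 kcal/mol too low. The step as a whole carries a reaction energy of -10.0 kcal/mol, from one end of the path to the other, where the products remain together as one complex. The barrier belongs to one initial conformer.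

Next, the bonds. A note for later: GFN2-xTB provided the Wiberg bond orders and the charges. The saddle point carries a C7-O3 bond order of 0.66 at the saddle, along with a C7-Cl1 bond order of 0.76. On the phenoxide's own side it has a C2-O3 bond order of 1.11. Between the partners, the phenoxide has given up charge at the saddle point, and the substrate has taken up charge at the saddle point.

Now the lengths of the two changing bonds. For the new bond to oxygen, the computed saddle point shows C7-O3 at 1.64 Å at the saddle. The forecast of 1.78 Å for C7-O3 lay 0.14 Å too long. The product shows C7-O3 measuring 1.40 Å at the product end of the path. For the bond to chlorine, the reactant shows C7-Cl1 of length 1.75 Å in the path's first minimum. The saddle point has C7-Cl1 at 1.90 Å at the saddle. The forecast of 2.17 Å for C7-Cl1 turned out 0.27 Å too long. The potential mimics ωB97M-V in def2-TZVPD. One shift fitted to DFT on like steps lowered the energy of the saddle point by three tenths of a kcal/mol.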